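Let us put the two reactants on the board. On the left we have the nitrile oxide `[O-][N+]#Cc1ccc(F)cc1`, and beside it the alkyne `C#CBr`; the step as drawn is `Fc1ccc([C:8]#[N+:7][O-:3])cc1.Br[C:9]#[CH:1]>>Fc1ccc(-[c:8]2[n:7][o:3][cH:1][c:9]2Br)cc1`. The dipole carbon C8 carries the fluorophenyl ring, and O3 sits at the other end of the dipole. The alkyne carbon C9 carries the bromine, and C1 carries only its hydrogen. Two bonds form, C8-C9 and O3-C1, and the reacting atoms close a ring of five atoms. Now we make our one change: the second alkyne is `[CH:1]#[C:9]C(F)(F)F`, with a trifluoromethyl group in place of the bromine, and it leads to `Fc1ccc(-[c:8]2[n:7][o:3][cH:1][c:9]2C(F)(F)F)cc1`. The group that varies sits directly on C9, an atom that takes on one of the two new bonds.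

What should that do? The forecaster reasoned that the reactivity of this dipole would hang mainly on how low the alkyne's empty orbital would lie. It expected the trifluoromethyl group to pull that orbital down sharply. The forecaster expected bromine to withdraw as well but to give back through its lone pairs, and it reasoned that the net lowering would be smaller. A sizeable group would stand next to C8 in both members, and the forecaster assumed that this cost would partly cancel between them. The forecaster concluded that the trifluoromethyl member would have the lower barrier, and it expected a clear gap.

Unless the sentence names something else, read every energy as electronic energy at ωB97M-V/def2-TZVP on geometries from B3LYP-D3(BJ)/def2-SVP in the gas phase and every barrier as measured from the separated molecules. The blind forecast that the trifluoromethyl member would have the lower barrier holds: the barrier in electronic energy above the separated molecules at ωB97M-V/def2-TZVP//B3LYP-D3(BJ)/def2-SVP in the gas phase for the trifluoromethyl member, 10.5 kcal/mol, is lower than that for the bromo member, 15.0 kcal/mol. On the size of the gap, the blind forecast of 1.5 kcal/mol for the gap by which the trifluoromethyl member would lie below the other, both barriers taken in electronic energy above the separated molecules at ωB97M-V/def2-TZVP//B3LYP-D3(BJ)/def2-SVP in the gas phase, came out 3.0 kcal/mol too small. In the calculation, the barrier in electronic energy above the separated molecules at ωB97M-V/def2-TZVP//B3LYP-D3(BJ)/def2-SVP in the gas phase of the bromo member lies 4.5 kcal/mol above that of the trifluoromethyl member. For comparison, the barrier in electronic energy above the separated molecules at B3LYP-D3(BJ)/def2-SVP in the gas phase for the trifluoromethyl member, 6.7 kcal/mol, is lower than that for the bromo member, 11.2 kcal/mol.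

Now we go to the two saddle points and take the new bonds in turn. Charges are IAO charges and bond orders are Wiberg bond orders in the IAO basis, at B3LYP-D3(BJ)/def2-SVP. We start from C9, the atom that carries the change, and its new bond C8-C9, then look across the ring to O3-C1. C8-C9 and O3-C1 are about equally far along at the transition state of the bromo member, and O3-C1 and C8-C9 are about equally far along at the transition state of the trifluoromethyl member. The transition state is early in both members. The two members are about the same in the mean share of their change in bond order that the two forming bonds have made, the charge on C8, the charge on O3 and the synchronicity, all at the transition state.

Where does the step end? The reaction energy in electronic energy between the separate, relaxed molecules of the two sides at ωB97M-V/def2-TZVP//B3LYP-D3(BJ)/def2-SVP in the gas phase for the trifluoromethyl member, -88.9 kcal/mol, is lower than that for the bromo member, -86.3 kcal/mol.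

Back at the saddle points, we turn to the two alkyne carbons. At the carbon that bears the group, the charge on C9 at the transition state of the bromo member, -0.21 e, is more negative than that at the transition state of the trifluoromethyl member, -0.15 e. At the terminal carbon, the charge on C1 at the transition state of the bromo member, -0.17 e, is more negative than that at the transition state of the trifluoromethyl member, -0.11 e.

Does the charge on C1 at the transition state go along with the barrier in this pair?

In this pair the lower barrier in electronic energy above the separated molecules at ωB97M-V/def2-TZVP//B3LYP-D3(BJ)/def2-SVP in the gas phase goes with the less negative charge on C1 at the transition state.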